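The diazo compound `C[Si](C)(C)[CH:9]=[N+:7]=[N-:5]` carries a trimethylsilyl group and one hydrogen on its carbon C9, and that carbon is the end of a chain of three atoms, C9, N7 and N5, drawn with two double bonds along it. The formal charges stand on the two nitrogens: plus on the inner one, N7, and minus on the terminal one, N5. The alkyne `C[C:4]#[C:8]Br` is unsymmetrical: a bromine sits directly on C8 and a methyl group directly on C4, and nothing else is attached to either alkyne carbon. The reaction as drawn is `C[Si](C)(C)[CH:9]=[N+:7]=[N-:5].C[C:4]#[C:8]Br>>C[Si](C)(C)[C@H:9]1[N:7]=[N:5][C:4](C)=[C:8]1Br`.

The step drawn here, read from left to right, is a 1,3-dipolar cycloaddition of a diazo compound to an alkyne.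

Each end of the three-atom chain meets one end of the alkyne. The carbon end, with its silyl group, meets the bromine-bearing carbon: C9-C8 forms. The terminal nitrogen meets the methyl-bearing carbon: N5-C4 forms. Those are the two new single bonds of the step. In the same step C9-N7 drops to a single bond, and C8-C4 drops to a double bond. N7-N5 is drawn as a double bond on both sides of the arrow. The formal charges of the diazo compound are gone on the right-hand side.

What is new in the product is a ring of five atoms, closed by those two new bonds. C9 is now a ring carbon with four different neighbours, namely hydrogen, the silyl group, N7 and C8, and it is drawn with a defined configuration. The silyl group and the bromine now stand on neighbouring ring atoms, and the methyl-bearing ring carbon is bonded to nitrogen.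

On geometries from B3LYP-D3(BJ)/def2-SVP throughout: electronic energies in the gas phase, with barriers from the separated molecules.

This step's barrier reads 12.7 kcal/mol at B3LYP-D3(BJ)/def2-SVP and 15.5 kcal/mol at B3LYP-D3(BJ)/def2-TZVP, a move by +2.8 kcal/mol.

For that change the class's median is +2.8 kcal/mol over 226 steps computed alike; eight of ten lie between +1.8 kcal/mol and +4.6 kcal/mol; this step lies inside that span.

Add the class's median to a barrier at B3LYP-D3(BJ)/def2-SVP: in eight of ten or more of these steps the sum lay within 1.8 kcal/mol of the barrier at B3LYP-D3(BJ)/def2-TZVP; on a next step of the class allow for as much.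

On this step itself 12.7 kcal/mol with the median added gives 15.5 kcal/mol, 0.0 kcal/mol from the 15.5 kcal/mol at B3LYP-D3(BJ)/def2-TZVP: within that allowance.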